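`C/[CH:6]=[CH:9]/[CH:8]=[CH:7]/Cl.Fc1ccccc1C[CH:1]=[O:2]`

Start with who sits where. On the diene, the end carbon C6 carries a methyl group and the other end carbon, C7, carries chlorine, while C9 and C8 between them bear hydrogen. On the aldehyde, the carbonyl carbon C1 holds a methylene group with a fluorophenyl ring on it, and O2 is the carbonyl oxygen. The reaction as drawn is `C/[CH:6]=[CH:9]/[CH:8]=[CH:7]/Cl.Fc1ccccc1C[CH:1]=[O:2]>>C[C@H:6]1[CH:9]=[CH:8][C@@H:7](Cl)[C@H:1](Cc2ccccc2F)[O:2]1`.

C7-C1 forms and C6-O2 forms, and that closes a ring of six atoms with oxygen in it. C8-C9 rises to a double bond, while C9-C6, C7-C8 and C1-O2 each drop to a single bond. The step drawn here, read from left to right, is a hetero-Diels-Alder reaction of a diene with a heterodienophile.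

The saddle point is exo, with the reacting atoms in a ring of six atoms. It and the minima on both sides were optimised at B3LYP-D3(BJ)/def2-SVP, and every other level here is a single point on those geometries. How high is the barrier at the level that found the geometry? What does each other level give for this same saddle point? How far does each sit from the first value?

For everything that comes next, unless the sentence names something else, read every energy as electronic energy at B3LYP-D3(BJ)/def2-SVP in the gas phase and every barrier as measured from the separated molecules. For this pair, the calculation arrives at a 14.7 kcal/mol barrier above the separated molecules, in electronic energy at B3LYP-D3(BJ)/def2-SVP in the gas phase. With the dispersion term left out on the same basis set, those same geometries give a 27.3 kcal/mol barrier above the separated molecules, in electronic energy at B3LYP/def2-SVP//B3LYP-D3(BJ)/def2-SVP in the gas phase. Keeping the dispersion term and changing the basis set brings a 14.3 kcal/mol barrier above the separated molecules, in electronic energy at B3LYP-D3(BJ)/6-31G(d)//B3LYP-D3(BJ)/def2-SVP in the gas phase. The next single point comes out at a 17.4 kcal/mol barrier above the separated molecules, in electronic energy at M06-2X/6-31G(d)//B3LYP-D3(BJ)/def2-SVP in the gas phase. The last one stands at a 19.1 kcal/mol barrier above the separated molecules, in electronic energy at M06-2X/6-311+G(d,p)//B3LYP-D3(BJ)/def2-SVP in the gas phase.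

Now the two ends of the step, the aldehyde and diene on one side and the ring product on the other. The calculation has a -28.3 kcal/mol reaction energy between the separate, relaxed molecules of the two sides, in electronic energy at B3LYP-D3(BJ)/def2-SVP in the gas phase. Leaving out the dispersion term gives a -19.2 kcal/mol reaction energy between the separate, relaxed molecules of the two sides, in electronic energy at B3LYP/def2-SVP//B3LYP-D3(BJ)/def2-SVP in the gas phase. The changed basis set brings a -28.3 kcal/mol reaction energy between the separate, relaxed molecules of the two sides, in electronic energy at B3LYP-D3(BJ)/6-31G(d)//B3LYP-D3(BJ)/def2-SVP in the gas phase. The remaining two single points give a -34.5 kcal/mol reaction energy between the separate, relaxed molecules of the two sides, in electronic energy at M06-2X/6-31G(d)//B3LYP-D3(BJ)/def2-SVP in the gas phase, and then a -31.2 kcal/mol reaction energy between the separate, relaxed molecules of the two sides, in electronic energy at M06-2X/6-311+G(d,p)//B3LYP-D3(BJ)/def2-SVP in the gas phase.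

Back to the barrier, level by level, in the same order. The dispersion term comes up for the chemist reading along: at B3LYP-D3(BJ)/def2-SVP, in electronic energy, the D3(BJ) dispersion term lowers the barrier, counted from the separated molecules, by 12.6 kcal/mol. With the basis set changed, set against B3LYP-D3(BJ)/def2-SVP, B3LYP-D3(BJ)/6-31G(d)//B3LYP-D3(BJ)/def2-SVP moves the barrier, counted from the separated molecules, by 0.4 kcal/mol: the two values count as about the same; both barriers are in electronic energy in the gas phase. That leaves the two remaining levels, one basis set and then the other. Set against B3LYP-D3(BJ)/def2-SVP, M06-2X/6-31G(d)//B3LYP-D3(BJ)/def2-SVP raises the barrier, counted from the separated molecules, by 2.7 kcal/mol; both barriers are in electronic energy in the gas phase. For the last single point, set against B3LYP-D3(BJ)/def2-SVP, M06-2X/6-311+G(d,p)//B3LYP-D3(BJ)/def2-SVP raises the barrier, counted from the separated molecules, by 4.4 kcal/mol; both barriers are in electronic energy in the gas phase.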